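Start with `CC(C)[C:3]([CH:1]=[CH2:9])=[O:6].C1[CH:4]=[CH:7]1>>CC(C)[C:3]1=[CH:1][CH2:9][C@H:4]2C[C@H:7]2[O:6]1` and ask what sits on the reacting atoms. On the left stands isopropyl vinyl ketone: you find C3 as the carbonyl carbon, carrying O6 and an isopropyl group and joined to C1, a vinyl carbon with one hydrogen, whose neighbour C9 is a methylene end. Beside it stands cyclopropene, where C4 and C7 share the double bond, each bears one hydrogen, and one methylene group bridges the two. As drawn, from left to right, this step is a hetero-Diels-Alder reaction of a heterodiene with an alkene.

What is new on the product side? Two bonds form: C9-C4 joins carbon to carbon, and O6-C7 joins oxygen to carbon. And what is gone? No atom loses a partner, but C3-O6 drops to a single bond, as do C9-C1 and C4-C7, while C1-C3 rises to a double bond. What molecule do you have on the right? It is a bicycle: a ring of six atoms, O6, C3, C1, C9, C4 and C7, fused at C4-C7 to the three-membered ring. C3 carries the isopropyl group, and C4 and C7 are drawn as stereocentres.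

The comparison is of electronic energies in the gas phase; one set of geometries, optimised at B3LYP-D3(BJ)/def2-SVP, serves both levels; a reaction energy is the difference between the separate, relaxed molecules of the two sides. From B3LYP-D3(BJ)/def2-SVP to B3LYP-D3(BJ)/def2-TZVP this step's reaction energy goes from -56.5 kcal/mol to -49.6 kcal/mol: a shift of +6.9 kcal/mol. Within the class, over 174 counted steps, the median shift is +7.1 kcal/mol and eight of ten fall between +6.6 kcal/mol and +7.9 kcal/mol; among those counted, this step lies inside that span. For a further step in this class, add 7.1 kcal/mol to the value at B3LYP-D3(BJ)/def2-SVP, and the result estimates its reaction energy at B3LYP-D3(BJ)/def2-TZVP, with a margin of 0.8 kcal/mol, as far as that span reaches from the median; it is the shift's spread that the margin measures: how near either level comes to the true value is another matter. Applied to this step, the rule turns -56.5 kcal/mol into -49.4 kcal/mol (plus 7.1 kcal/mol), where B3LYP-D3(BJ)/def2-TZVP gives -49.6 kcal/mol; the difference, 0.2 kcal/mol, is inside the margin.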